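Groups around the reacting atoms, straight from the drawing: `CC(C)C[C:3](=[CH2:1])[CH2:4][S@@+:7](C)[CH2-:2]>>CC(C)C[C:3]([CH2:1][CH2:2][S:7]C)=[CH2:4]`. As drawn, from left to right, this step is a [2,3]-sigmatropic rearrangement of an allylic sulfonium or ammonium ylide. The reactant is neutral overall but carries two formal charges on neighbouring atoms: S7 has the positive one, and C2, a methylene bonded to S7, has the negative one. S7 bears three carbons: the methylene C2, a methyl group outside the labelled atoms, and the methylene C4. C4 links sulfur to C3, an alkene carbon. C3 holds a double bond to the terminal methylene C1 and also bears an isobutyl group, a branched four-carbon chain attached through its own methylene. C1, C2 and C4 carry only hydrogens beyond their bonds to the labelled atoms. The isobutyl group and the methyl group on sulfur are attached to reacting atoms, and their own bonds do not change as drawn.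

Reading left to right, C1-C2 forms, joining the terminal alkene carbon to the negatively charged methylene. C4-S7 breaks, which detaches sulfur from the allylic carbon. C3-C4 rises to a double bond and C1-C3 drops to a single bond. At the saddle point C1, C2, S7, C4 and C3 form a ring of five atoms. The product has C4 as a terminal methylene on C3, which keeps the isobutyl group, and a two-carbon chain of C1 and C2 running from C3 to S7, where sulfur bears the methyl group. Neither S7 nor C2 carries a formal charge there.

On geometries from B3LYP-D3(BJ)/def2-SVP throughout: electronic energies in the gas phase, with barriers from the reactant at its lowest located minimum. This step's barrier reads 1.6 kcal/mol at B3LYP/def2-SVP and 2.0 kcal/mol at B3LYP-D3(BJ)/def2-SVP, a move by +0.4 kcal/mol. Among the 31 steps of its class computed alike the median move is -0.6 kcal/mol; between -1.5 kcal/mol and +0.1 kcal/mol lie eight of ten: this step lies over the upper end of that span. In eight of ten or more of these steps the class's median, added to the barrier at B3LYP/def2-SVP, gave the barrier at B3LYP-D3(BJ)/def2-SVP to within 0.9 kcal/mol: on a next step of the class computed alike allow for that much. For this step the sum is 1.0 kcal/mol and the barrier at B3LYP-D3(BJ)/def2-SVP 2.0 kcal/mol: 1.0 kcal/mol apart, outside the allowance; taken as it is, the barrier at B3LYP/def2-SVP misses that at B3LYP-D3(BJ)/def2-SVP by 0.4 kcal/mol; this step is itself among the 31 steps counted.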